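The step `O=[N+]([O-])c1ccc([C:7]#[CH:5])cc1.C1CO[BH:4]O1>>O=[N+]([O-])c1ccc(/[CH:7]=[CH:5]/[B:4]2OCCO2)cc1` needs C5-B4 to form, C7-H4 to form and B4-H4 to break, while C5-C7, drawn triple on the left, is drawn double on the right. The step drawn here, read from left to right, is a hydroboration of an alkyne by a free monomeric borane, boron and hydrogen adding to one side over four centres. B4 carries H4 and two ring oxygens in a five-membered ring; C5 is the terminal carbon and bears one hydrogen, and C7 carries the benzene ring with the nitro group in the para position. All of these changes pass through one saddle point. How high is that saddle point, in which kind of energy, and counted from where?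

A convention comes first: energies are given in electronic energy at ωB97M-V/def2-TZVP//B3LYP-D3(BJ)/def2-SVP in the gas phase and a barrier is counted from the separated molecules, unless something else is named. On this convention the step has a 35.8 kcal/mol barrier at ωB97M-V/def2-TZVP//B3LYP-D3(BJ)/def2-SVP in the gas phase, in electronic energy, above the separated molecules. The bare electronic value is the first of several kinds of energy for this one saddle point. The next two are zero-point energy and enthalpy. Here the step has a 35.6 kcal/mol barrier at ωB97M-V/def2-TZVP//B3LYP-D3(BJ)/def2-SVP in the gas phase, in electronic energy with zero-point energy, above the separated molecules. Beside it stands a 35.2 kcal/mol barrier at ωB97M-V/def2-TZVP//B3LYP-D3(BJ)/def2-SVP in the gas phase, in enthalpy, above the separated molecules. Free energy comes next, at the outset with every vibration treated alike. This treatment yields a 47.2 kcal/mol barrier at ωB97M-V/def2-TZVP//B3LYP-D3(BJ)/def2-SVP in the gas phase, in free energy (harmonic, 1 atm), above the separated molecules. The treatment of low modes after Grimme places the entropy of each vibration between that of a harmonic oscillator and that of a free rotor, closer to the rotor the softer the vibration, and keeps zero-point energy and enthalpy harmonic. With it the calculation arrives at a 48.1 kcal/mol barrier at ωB97M-V/def2-TZVP//B3LYP-D3(BJ)/def2-SVP in the gas phase, in free energy (low modes after Grimme, 1 atm), above the separated molecules. The standard state is the remaining item on this path through the kinds of energy. Moving it to the molar scale brings a 45.3 kcal/mol barrier at ωB97M-V/def2-TZVP//B3LYP-D3(BJ)/def2-SVP in the gas phase, in free energy (harmonic, 1 M), above the separated molecules. Its Grimme counterpart is a 46.2 kcal/mol barrier at ωB97M-V/def2-TZVP//B3LYP-D3(BJ)/def2-SVP in the gas phase, in free energy (low modes after Grimme, 1 M), above the separated molecules.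

From where is the barrier counted? Taken from the complex that `C#Cc1ccc([N+](=O)[O-])cc1` and `B1OCCO1` form, the count gives a 41.2 kcal/mol barrier at ωB97M-V/def2-TZVP//B3LYP-D3(BJ)/def2-SVP in the gas phase, in electronic energy, above the complex of the two partners. Its free-energy counterpart is a 41.4 kcal/mol barrier at ωB97M-V/def2-TZVP//B3LYP-D3(BJ)/def2-SVP in the gas phase, in free energy (low modes after Grimme, 1 M), above the complex of the two partners. How far apart do the two zeros lie in the calculation that supplied the geometries? Counted from the complex of the two partners the barrier in electronic energy at B3LYP-D3(BJ)/def2-SVP in the gas phase is 7.5 kcal/mol higher than counted from the separated molecules. One caution: in a basis of this size each partner borrows the other's basis functions once the two are close, which lowers the complex and the transition state by a few kcal/mol against the separated molecules (basis-set superposition).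

Where does the step lead? The calculation finds a -47.2 kcal/mol reaction energy at B3LYP-D3(BJ)/def2-SVP in the gas phase, in electronic energy, between the minima at the two ends of the path. The step closes with a -45.4 kcal/mol reaction energy at ωB97M-V/def2-TZVP//B3LYP-D3(BJ)/def2-SVP in the gas phase, in electronic energy, between the minima at the two ends of the path.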